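The question is how high the barrier of the step below lies, how long its two changing bonds are at the transition state, and where that transition state stands on the path.

The forecaster could see the structures, the bonds that change, the level and the medium; it could see no number of the calculation. The step as drawn is `C[C:5]#[C:8][C:3]1([O:7][S:4]C)CCCC1>>C[C:5](=[C:8]=[C:3]1CCCC1)[S@@:4](C)=[O:7]`. The step drawn here, read from left to right, is a [2,3]-sigmatropic rearrangement of a propargylic sulfenate to an allenyl sulfoxide.

In the reactant, C3 belongs to a ring of five carbon atoms and carries O7 and the alkyne carbon C8. O7 is joined to S4, S4 carries a methyl group, and C5, the far end of the triple bond, carries another methyl group. C5-S4 forms and C3-O7 breaks. C5 and C8 share a triple bond in the reactant and a double bond in the product. C8 and C3 share a single bond in the reactant and a double bond in the product. O7 and S4 share a single bond in the reactant and the sulfoxide double bond in the product.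

The forecaster pictured O7, S4, C5, C8 and C3 closing into a cyclic transition state. It reasoned that the lone pair on sulfur would feed the new bond. It reasoned that the oxygen lone pairs would take up the density left by the departing carbon. The forecaster expected the two alkyl groups on C3 to stabilise developing positive character at that centre. That should ease the loosening of C3-O7. The forecaster thought, probably mistakenly, that the methyl group on C5 would make that carbon more nucleophilic toward an electrophilic sulfur: in the usual picture of this step, the methyl group pushes π density toward C8 and the sulfur is the donor. The sulfenate linkage was thought to be weak and easily broken. The forecaster judged the sulfoxide with its strong sulfur-oxygen bond and its allene to be considerably lower in energy than the reactant. The forecaster concluded from that gap that the transition state would be early. The carbon-oxygen bond should then be moderately stretched and the carbon-sulfur bond should still be long. The forecaster guessed a single figure for the barrier and a single length for each of these two bonds.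

In the calculation, the path runs in one stage. The optimised structures have a C3-O7 distance of 1.45 Å at the reactant end of the path and a C3-O7 distance of 2.02 Å at the transition state. The forecast of 2.05 Å for C3-O7 is 0.03 Å longer than the calculated value and counts as a hit. At the sulfur end of the ring, the computed path has a C5-S4 distance of 1.87 Å at the product end of the path and a C5-S4 distance of 2.44 Å at the transition state. Here, the forecast of 2.45 Å for C5-S4 is 0.01 Å longer than the calculated value and counts as a hit.

For the energies, the setting, unless another is named: electronic energy, ωB97M-V/def2-TZVP//B3LYP-D3(BJ)/def2-SVP, the gas phase, with a barrier measured from the minimum at the reactant end of the path. A first check concerns the surroundings of the molecule: the barrier, counted from the reactant at its lowest located minimum, moves by 0.1 kcal/mol on the way from the gas phase into the SMD (solvation model based on density) continuum model of acetonitrile, at B3LYP-D3(BJ)/def2-SVP, in electronic energy: the two values count as about the same. The second check runs the same way: the barrier, counted from the reactant at its lowest located minimum, moves by 0.0 kcal/mol on the way from the gas phase into the SMD (solvation model based on density) continuum model of toluene, at B3LYP-D3(BJ)/def2-SVP, in electronic energy: the two values count as about the same. As for the height of the step itself, one set of structures, the saddle point and the minima on both sides as optimised at B3LYP-D3(BJ)/def2-SVP, gives a barrier in electronic energy above the minimum at the reactant end of the path in the gas phase of 19.8 kcal/mol at B3LYP-D3(BJ)/def2-SVP, 18.6 kcal/mol at B3LYP-D3(BJ)/6-31G(d), 24.8 kcal/mol at M06-2X/def2-TZVP, 21.9 kcal/mol at ωB97X-D/def2-TZVP and 23.1 kcal/mol at ωB97M-V/def2-TZVP. The blind forecast of 17.0 kcal/mol for the barrier in electronic energy above the minimum at the reactant end of the path at ωB97M-V/def2-TZVP//B3LYP-D3(BJ)/def2-SVP in the gas phase lies 6.1 kcal/mol under the calculated value. The step as a whole comes out with a reaction energy of 0.7 kcal/mol at ωB97M-V/def2-TZVP//B3LYP-D3(BJ)/def2-SVP in the gas phase, in electronic energy, between the minima at the two ends of the path. At this level and between these minima, the step is less favourable than the forecaster had judged in expecting a considerable drop in energy.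

What remains is the look of the saddle point. By bond order is meant the Wiberg bond order in the IAO basis, by charge the IAO charge, at B3LYP-D3(BJ)/def2-SVP. The saddle point shows a C5-S4 bond order of 0.30 at the transition state and a C3-O7 bond order of 0.37. Among the other bonds of the ring, the structure has a C8-C3 bond order of 1.38, an O7-S4 bond order of 1.13 and a C5-C8 bond order of 2.37. On sulfur and oxygen, the reactant carries 0.32 e on S4 at the reactant end of the path and -0.52 e on O7. The saddle point carries 0.64 e on S4 at the transition state and -0.70 e on O7. In terms of progress, C5-S4 has covered 39% of the way to its product bond order, and C3-O7 has covered 60% of the way to its product bond order. The two forming and breaking bonds have made 49% of their change in bond order on average. The blind forecast that the transition state would be early does not hold: the transition state is central.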